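Take the bonds that have to be made and broken in `N#CC[N:1]=[N+:6]=[N-:4].COC(=O)[C:5]#[C:8]C(F)(F)F>>COC(=O)[c:5]1[n:4][n:6][n:1](CC#N)[c:8]1C(F)(F)F`, and begin with the two new ones, N1-C8 and N4-C5. Neither exists on the left, and both exist on the right. And what has to break? Look closely and you find that no bond comes apart outright: each pair of atoms bonded on the left stays bonded on the right. C8-C5 is drawn as a triple bond on the left and as a ring bond on the right. N1-N6 and N6-N4 are each drawn as a double bond on the left and as a ring bond on the right.

The step drawn here, read from left to right, is a 1,3-dipolar cycloaddition of an azide to an alkyne.

Now, what does each molecule bring to the step? The azide `N#CC[N:1]=[N+:6]=[N-:4]` is a chain of three nitrogens, running N1, N6, N4. N6 stands in the middle of the chain and bears a formal positive charge, and N4 stands at the end and bears a formal negative charge. N1, at the other end, carries a methylene group, and that methylene group carries a cyano group. The alkyne `COC(=O)[C:5]#[C:8]C(F)(F)F` has its triple bond between C5 and C8. C5 carries a methyl ester group, attached through the carbonyl carbon. C8 carries a trifluoromethyl group. Neither alkyne carbon bears a hydrogen.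

You will notice that each partner has two different ends. Which end meets which? Read it off the labels: N1, with its methylene group, goes to C8, with its trifluoromethyl group, and N4, the bare end of the azide, goes to C5, with its ester group.

What comes out? The product `COC(=O)[c:5]1[n:4][n:6][n:1](CC#N)[c:8]1C(F)(F)F` is a triazole, with a five-membered ring of three nitrogens and two carbons. Walk round it and you pass C5, N4, N6, N1 and C8, and then you are back at C5. The ester group stays on C5, next to N4. The trifluoromethyl group stays on C8, next to N1, and N1 keeps its methylene group with the cyano group beyond it. N4 and N6 carry no group at all.

How far have N1-C8 and N4-C5 come when the path crosses its saddle point?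

A bond's progress is the share made of its change in Wiberg bond order from end to end of the path; the energies, electronic, in the gas phase, at B3LYP-D3(BJ)/def2-SVP, count from the complex of the two partners. The barrier comes to 15.2 kcal/mol, the reaction energy to -70.7 kcal/mol. At the saddle point N1-C8 measures 2.08 Å (bond order 0.31) and N4-C5 measures 2.26 Å (bond order 0.26). The 145 steps of its class, computed alike, have a median of 22% for how far the two forming bonds have come at the saddle point, and eight of ten lie between 21% and 24%; here it is 22% on the mean: this step lies at that median. Up to a reaction energy of -66.6 kcal/mol, their median, these steps make up the more downhill half, with saddle points at a median of 21%; the other half at 22%: within a point of each other: in this class the two halves do not part; this step is of the more downhill half. Its class beside two others computed alike, in the order of their median reaction energies; each gives that median and the median of how far the bonds have come at the saddle points: this step's class, 145 steps: -66.6 kcal/mol, 22%; a six-electron ring closure of a dienylketene to a cyclohexa-2,4-dienone, 94 steps: -28.2 kcal/mol, 28%; a cheletropic loss of sulfur dioxide from a 3-sulfolene to a diene, 408 steps: +1.1 kcal/mol, 54%. Within 2 points of the median of this step's class: there lie eight of ten or more of its steps, and so much a next step of the class has to allow for. At the more reliable ωB97M-V/def2-TZVP the median reaction energy for the cheletropic loss of sulfur dioxide from a 3-sulfolene to a diene would be about +14 kcal/mol in place of +1.1 kcal/mol.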